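Consider the fragmentation `CS[C:7](=[S:2])[O:8][CH2:9][CH:1](C)C>>CS[C:7]([SH:2])=[O:8].C[C:1](C)=[CH2:9]`, treated at B3LYP-D3(BJ)/def2-SVP in gas phase. What is the barrier, as free energy (harmonic, 1 atm) counted from the minimum at the reactant end of the path? What is the length of each forming or breaking bond at the transition state?

The solution starts from the drawn structures. In `CS[C:7](=[S:2])[O:8][CH2:9][CH:1](C)C`, S2 is doubly bonded to C7, C7 carries O8, O8 is attached to the methylene carbon C9, and C9 is attached to C1, which bears H1. The products are `CS[C:7]([SH:2])=[O:8]` and `C[C:1](C)=[CH2:9]`. H1-S2 forms, while H1-C1 breaks and C9-O8 breaks. C1-C9 rises to a double bond, O8-C7 rises to a double bond, and C7-S2 drops to a single bond. The atoms S2, C7, O8, C9, C1 and H1 close a ring of six. Does everything happen in a single passage over one saddle point? At this level, the path runs in one stage, and along the path H1-C1 and H1-S2 change together. Where along the path does the saddle point lie? The calculation answers that the transition state is central, with a mean progress of 44% over the three forming and breaking bonds (by Wiberg bond order) at the transition state. How do the two breaking bonds compare there? By bond order, at the transition state H1-C1 is less advanced than C9-O8; in detail, C9-O8 has come 61% of the way from its reactant to its product Wiberg bond order at the transition state, whereas H1-C1 has come 38% of the way from its reactant to its product Wiberg bond order. What remains is the size of the climb and the geometry, which only the calculation supplies.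

To sum up, the barrier is 34.5 kcal/mol in harmonic free energy at 1 atm, counted from the reactant, at B3LYP-D3(BJ)/def2-SVP in the gas phase. At the saddle point H1-S2 is 1.83 Å, H1-C1 is 1.23 Å and C9-O8 is 2.04 Å.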